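Start with the groups you can read off this drawing, `C=C[N+:4](O)([O-:5])[CH2:1]C>>C=C[N:4](O)[O:5][CH2:1]C`: N4 bears a vinyl group and a hydroxyl group, and it is also bonded to O5 and to C1, the methylene carbon of an ethyl group. The bonds that change in this step: a carbon-oxygen bond forms and a carbon-nitrogen bond breaks; the members of its class, steps that start from one molecule, drawn from a public data set and recomputed here, share this pattern. In the steps of one class the same bonds change and the same ones share an atom; the members have at most 10 non-hydrogen atoms.

What is the reactant, then? It is one neutral molecule with two formal charges, a plus on N4 and a minus on O5. N4 has four bonds to four different groups, and O5 is bonded to N4 alone. C1 carries two hydrogens and a methyl group, and its one bond to anything but carbon and hydrogen is the bond to N4. The vinyl group is joined to N4 through its substituted carbon, and its double bond runs out to a terminal methylene. The reactant contains no ring. How many bonds change as drawn? One forms and one breaks: C1-O5 forms and C1-N4 breaks, in the same step. At the saddle point, C1, N4 and O5 form a ring of three atoms. And the product? Its new bond is C1-O5: O5 now bears the ethyl group and has two single bonds, N4 has three, and neither atom carries a formal charge.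

On geometries from B3LYP-D3(BJ)/def2-SVP throughout: electronic energies in the gas phase, with barriers from the minimum at the reactant end of the path. At B3LYP-D3(BJ)/def2-SVP this step's barrier is 61.4 kcal/mol, at ωB97M-V/def2-TZVP 60.9 kcal/mol: a move by -0.5 kcal/mol. In its class, 145 steps computed alike, the same change comes to +0.6 kcal/mol in the median and to between -2.4 kcal/mol and +2.8 kcal/mol in eight of ten: this step lies inside that span. The class's median move, +0.6 kcal/mol, is smaller than the allowance, so it is the allowance that counts; for a next step of this class computed alike, add the class's median to its barrier at B3LYP-D3(BJ)/def2-SVP and allow 3.0 kcal/mol either way for the barrier at ωB97M-V/def2-TZVP: it held in eight of ten or more of these steps. This step's own barriers, 61.4 kcal/mol at B3LYP-D3(BJ)/def2-SVP and 60.9 kcal/mol at ωB97M-V/def2-TZVP, differ by 0.5 kcal/mol; the sum with the median, 62.0 kcal/mol, is 1.1 kcal/mol off, within the allowance; for this one step adding the median widens the miss. The 145 steps counted include this step.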